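Bonds to track across `O=[C:9]1[O:6][CH2:4][C@@H:2]1c1ncco1>>O=[C:9]=[O:6].c1coc([CH:2]=[CH2:4])n1`: C2-C9 and C4-O6 are the two that break. The step drawn here, read from left to right, is a loss of carbon dioxide from a beta-lactone ([2+2] cycloreversion to an alkene). Note to self, start with the left side: the reactant holds a four-membered ring carrying a five-membered oxazole ring. C9 is the carbonyl carbon, bonded to O6, to C2 and to the exocyclic oxygen; O6 is bonded to C4, and C4 to C2. The oxazole is attached to C2 through the ring carbon between its nitrogen and its oxygen. C2 also carries one hydrogen and is a stereocentre as drawn, while C4 is a methylene carbon. The right side has two separate molecules. One is carbon dioxide, `O=[C:9]=[O:6]`, made up of C9, O6 and the exocyclic oxygen; here O6-C9 rises to a double bond. The other is the vinyl oxazole `[CH2:4]=[CH:2]c1ncco1`, whose vinyl group is C2 and C4; here C2-C4 rises to a double bond. C4 ends up as the terminal methylene of that alkene, and C2 as its carbon bearing the oxazole, which is a stereocentre no longer.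
Each reaction energy is taken between the separate, relaxed molecules of the two sides; all energies are electronic energies in the gas phase; both levels are run on one set of geometries, from B3LYP-D3(BJ)/def2-SVP. From M06-2X/def2-TZVP to ωB97M-V/def2-TZVP this step's reaction energy goes from -15.6 kcal/mol to -14.0 kcal/mol: a shift of +1.6 kcal/mol. Over 172 counted steps of this class, the median shift is +1.9 kcal/mol, with eight of ten between +1.2 kcal/mol and +2.3 kcal/mol; this step, one of those counted, lies inside that span. With a further step of this class in hand, its reaction energy at M06-2X/def2-TZVP plus 1.9 kcal/mol stands for the one at ωB97M-V/def2-TZVP, usually to within 0.7 kcal/mol, that span's farthest reach from its median; the margin is on the shift between the two levels alone, not on how accurate either level is. For this step the rule yields -15.6 kcal/mol plus 1.9 kcal/mol, that is -13.7 kcal/mol; the value computed at ωB97M-V/def2-TZVP is -14.0 kcal/mol; the difference, 0.3 kcal/mol, is inside the margin.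

How often such an estimate holds was counted on some computed cases of the class; for further cases it may hold less often.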